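Start with the drawing: `[BH3-:4][NH3+:9].COC(=O)CC(C)(C)[CH:5]=[O:6]>>[BH2:4][NH2:9].COC(=O)CC(C)(C)[CH2:5][OH:6]`. The aldehyde `COC(=O)CC(C)(C)[CH:5]=[O:6]` has its carbonyl carbon C5 bound to one hydrogen, to O6 and to a quaternary carbon that bears two methyl groups and a (methoxycarbonyl)methyl group. In `CC(C)([CH:5]=[O:6])c1ccco1` that third group is a 2-furyl ring, and everything else in the aldehyde stays the same. The reagent `[BH3-:4][NH3+:9]` serves both. H4 moves from B4 to C5 and H9 moves from N9 to O6: H4-C5 and H9-O6 form, B4-H4 and H9-N9 break. The changed group sits on the carbon next to C5, on no atom that gains or loses a bond.

The forecaster reasoned that the 2-furyl ring should pull electron density from C5 by induction. It expected a weaker pull from the ester group one methylene further out. On induction alone the 2-furyl member would have the lower barrier. The forecaster argued that the flexible ester chain could fold back and make a secondary contact with the hydrogens on N9. The rigid furan ring should offer nothing of that kind. The forecaster concluded that this contact would outweigh the inductive pull and that the (methoxycarbonyl)methyl member would have the lower barrier by some margin.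

Unless something else is named, an energy here is an electronic energy at ωB97M-V/def2-TZVP on geometries from B3LYP-D3(BJ)/def2-SVP in the gas phase, and a barrier is counted from the separated molecules. As to the ordering of the pair, the blind forecast that the (methoxycarbonyl)methyl member would have the lower barrier holds: the barrier in electronic energy above the separated molecules at ωB97M-V/def2-TZVP//B3LYP-D3(BJ)/def2-SVP in the gas phase for the (methoxycarbonyl)methyl member, -1.1 kcal/mol, is lower than that for the 2-furyl member, 3.9 kcal/mol. The blind forecast of 1.5 kcal/mol for the gap by which the (methoxycarbonyl)methyl member would lie below the other, both barriers taken in electronic energy above the separated molecules at ωB97M-V/def2-TZVP//B3LYP-D3(BJ)/def2-SVP in the gas phase, came out 3.5 kcal/mol too small. In the calculation, the barrier in electronic energy above the separated molecules at ωB97M-V/def2-TZVP//B3LYP-D3(BJ)/def2-SVP in the gas phase of the (methoxycarbonyl)methyl member lies 5.0 kcal/mol below that of the 2-furyl member. Turning to the method behind the geometries, the barrier in electronic energy above the separated molecules at B3LYP-D3(BJ)/def2-SVP in the gas phase for the (methoxycarbonyl)methyl member, -8.8 kcal/mol, is lower than that for the 2-furyl member, -1.7 kcal/mol.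

Now the transition states. By bond order is meant the Wiberg bond order in the IAO basis, at B3LYP-D3(BJ)/def2-SVP. The changed group stands next to C5, and the bond to ask about at that carbon is H4-C5. H4-C5 at the transition state of the 2-furyl member, 1.41 Å, is longer than that bond at the transition state of the (methoxycarbonyl)methyl member, 1.36 Å. At the other end of the carbonyl, O6 takes up H9. H9-O6 at the transition state of the (methoxycarbonyl)methyl member, 1.42 Å, is longer than that bond at the transition state of the 2-furyl member, 1.36 Å. For the remaining distances and for the progress of all four bonds, the two members are about the same in the H9-N9 distance, the B4-H4 distance, the share of its change in bond order that H9-O6 has made, the share of its change in bond order that H4-C5 has made, the share of its change in bond order that H9-N9 has made and the share of its change in bond order that B4-H4 has made, all at the transition state.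

Inside each member the bonds can be set against one another. At the transition state of the (methoxycarbonyl)methyl member, H9-O6 is less advanced than H4-C5, and at the transition state of the (methoxycarbonyl)methyl member, H9-N9 and H9-O6 are about equally far along. At the transition state of the (methoxycarbonyl)methyl member, B4-H4 and H4-C5 are about equally far along. Turning to the furan case, H9-O6 and H9-N9 are about equally far along at the transition state of the 2-furyl member, and B4-H4 and H4-C5 are about equally far along at the transition state of the 2-furyl member. On the place of the saddle point along the path, the transition state is early in both members. At the end of the path, the reaction energy in electronic energy between the separate, relaxed molecules of the two sides at ωB97M-V/def2-TZVP//B3LYP-D3(BJ)/def2-SVP in the gas phase for the 2-furyl member, -24.9 kcal/mol, and that for the (methoxycarbonyl)methyl member, -25.4 kcal/mol, are about the same.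

How does the H9-O6 distance at the transition state go with the barrier in this pair?

In this pair the lower barrier in electronic energy above the separated molecules at ωB97M-V/def2-TZVP//B3LYP-D3(BJ)/def2-SVP in the gas phase goes with the longer H9-O6 distance at the transition state.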